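`C=C[C:7]#[N+:4][O-:9].CN(c1ccccc1)[C:1]#[N:3]`

A vinyl group sits on C7 of the nitrile oxide `C=C[C:7]#[N+:4][O-:9]`, and C7 is triply bonded to N4; N4 bears the formal positive charge and the terminal O9 the formal negative charge. In the other molecule, `CN(c1ccccc1)[C:1]#[N:3]`, C1 bears a nitrogen that also carries a methyl group and a phenyl ring, and C1 is triply bonded to N3, which has no further substituent. The reaction as drawn is `C=C[C:7]#[N+:4][O-:9].CN(c1ccccc1)[C:1]#[N:3]>>C=C[c:7]1[n:4][o:9][c:1](N(C)c2ccccc2)[n:3]1`. The step drawn here, read from left to right, is a 1,3-dipolar cycloaddition of a nitrile oxide to a nitrile.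

The nitrile oxide contributes the three-atom chain of C7, N4 and O9, whose two ends take on new partners. The nitrile contributes the two atoms of its triple bond, C1 and N3. Two bonds form: C7-N3 joins the carbon end of the chain to the nitrile nitrogen, and O9-C1 joins the oxygen end to the nitrile carbon. Each new bond is drawn as a single bond. The triple bonds C7-N4 and N3-C1 of the reactants are each a double bond in a Kekulé drawing of the product, and N4-O9 is a single bond on both sides of the drawing. At the saddle point the reacting atoms form a ring of five atoms. The vinyl double bond and the phenyl ring are drawn unchanged. The product contains a new five-membered ring in which N3 stands between C7 and C1, and O9 between C1 and N4; the formal charges on N4 and O9 are gone, C7 keeps the vinyl group, and C1 keeps the nitrogen with its methyl and phenyl groups.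

The geometries come from B3LYP-D3(BJ)/def2-SVP; the barriers, electronic energies in the gas phase, count from the separated molecules. 7.4 kcal/mol at B3LYP-D3(BJ)/def2-SVP, 11.6 kcal/mol at ωB97M-V/def2-TZVP: this step's barrier moves by +4.2 kcal/mol between the two. Its class, 56 steps computed alike, has a median of +3.8 kcal/mol for that change, with eight of ten from +3.1 kcal/mol to +4.5 kcal/mol: this step lies inside that span. In eight of ten or more of these steps the class's median, added to the barrier at B3LYP-D3(BJ)/def2-SVP, gave the barrier at ωB97M-V/def2-TZVP to within 0.7 kcal/mol: on a next step of the class computed alike allow for that much. For this step too the sum came within the allowance: 11.2 kcal/mol, 0.4 kcal/mol from its barrier at ωB97M-V/def2-TZVP; taken as it is, the barrier at B3LYP-D3(BJ)/def2-SVP misses that at ωB97M-V/def2-TZVP by 4.2 kcal/mol; this step is one of the 56 steps counted.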